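Before trusting any barrier, it pays to ask what the structures alone can tell. The small partner, `[NH2+:2]=[CH-:5]`, carries a formal negative charge on C5 and a formal positive charge on N2, and H2 is one of the hydrogens on N2. The other partner, `[H]/N=C/C[CH:1]=[O:6]`, holds an aldehyde group, C1 doubly bonded to O6, joined through a methylene group to an imine end that takes no part in the step. The product is `[H]/N=C/C[CH:1]([OH:6])/[CH:5]=[N:2]/[H]`.

What has to change to get there? C1-C5 forms, joining the two molecules. O6-H2 forms, and N2-H2 breaks, so the hydrogen passes from nitrogen to oxygen. C1-O6 drops to a single bond, leaving a hydroxyl group on C1. At the saddle point the reacting atoms C1, C5, N2, H2 and O6 form a ring of five atoms.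

How high is the climb, and counted from where? The convention comes next: barriers are counted from the separated molecules; unless something else is named they are given in electronic energy, in the gas phase, at B3LYP-D3(BJ)/def2-SVP. The saddle point and the minima on both sides were optimised there, and every other level is a single point on those structures.

How much does the number move when the level is exchanged, and in which direction? Start with the same functional stripped of its added term: the calculation finds that going from B3LYP-D3(BJ)/def2-SVP to B3LYP/def2-SVP//B3LYP-D3(BJ)/def2-SVP, in electronic energy in the gas phase, raises the barrier, counted from the separated molecules, by 4.1 kcal/mol. What does a change of both functional and basis set do? Here the calculation finds that going from B3LYP-D3(BJ)/def2-SVP to M06-2X/def2-TZVP//B3LYP-D3(BJ)/def2-SVP, in electronic energy in the gas phase, raises the barrier, counted from the separated molecules, by 6.0 kcal/mol. And the remaining level? According to the calculation, going from B3LYP-D3(BJ)/def2-SVP to ωB97M-V/def2-TZVP//B3LYP-D3(BJ)/def2-SVP, in electronic energy in the gas phase, raises the barrier, counted from the separated molecules, by 7.7 kcal/mol.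

With the shifts known, what are the barriers themselves? The calculation gives them in turn: keeping the structures of the saddle point and of the minima on both sides as B3LYP-D3(BJ)/def2-SVP gave them, the barrier in electronic energy above the separated molecules in the gas phase is 18.9 kcal/mol at B3LYP-D3(BJ)/def2-SVP, 23.0 kcal/mol at B3LYP/def2-SVP, 24.9 kcal/mol at M06-2X/def2-TZVP and 26.6 kcal/mol at ωB97M-V/def2-TZVP.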